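`C[SiH:2](C)[O:6]/[CH:7]=[CH:8]\[CH:3]=[N:4]\CC#N`

Bond N4-Si2 has to be made and bond O6-Si2 has to be broken in `C[SiH:2](C)[O:6]/[CH:7]=[CH:8]\[CH:3]=[N:4]\CC#N>>C[SiH:2](C)[N:4](CC#N)/[CH:3]=[CH:8]\[CH:7]=[O:6]`. The step drawn here, read from left to right, is a 1,5-shift of a silyl group from oxygen to nitrogen. The reactant is one open chain, with no ring and no formal charge. At one end stands the silyl group: Si2 carries two methyl groups and one hydrogen, and its fourth bond goes to O6. O6 is bound to C7, which carries one hydrogen. C7 is joined by a double bond to C8, and that double bond is drawn cis, with O6 and C3 on the same side. C8 carries one hydrogen and a single bond to C3. C3 carries one hydrogen and a double bond to N4, and these two atoms are the imine unit of the chain. N4 bears a methylene group, and the methylene group carries the cyano group. Si2 stands on O6 at one end of a five-atom stretch, O6, C7, C8, C3 and N4, and N4 is the other end of that stretch. Four further bonds change their order along it. C7-O6 rises to a double bond. C8-C7 drops to a single bond. C3-C8 rises to a double bond. N4-C3 drops to a single bond. The two methyl groups, the hydrogen on silicon, the methylene group and the cyano group are the same on both sides of the arrow. The product is again an open chain. What is new in it is the nitrogen-silicon bond, which gives N4 three single bonds, to Si2, C3 and the methylene group. O6 now bears no silicon and ends the chain as the oxygen of an aldehyde on C7, and the new double bond C3-C8 is drawn cis, with N4 and C7 on the same side.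

In this class one molecule passes through the saddle point; level, geometries and harmonic frequencies: B3LYP-D3(BJ)/def2-SVP; an ideal gas, 298.15 K, 1 atm; barriers count from the reactant at its lowest located minimum. A Gibbs free energy of activation adds to the electronic barrier the changes in zero-point energy, thermal enthalpy and, times minus the temperature, entropy. 4.6 kcal/mol in electronic energy, 7.1 kcal/mol in free energy: a correction of +2.5 kcal/mol. By itself the entropy term is +2.8 kcal/mol: on one molecule's way to the saddle point, translation and nearly all rotation stay as they were. Four in five of 46 counted reactions of the class show a correction from +1.7 kcal/mol to +3.6 kcal/mol, median +2.3 kcal/mol; here it lies inside that range. A margin of 1.3 kcal/mol around the electronic barrier plus 2.3 kcal/mol took in at least four in five of these reactions: keep it for a further reaction. Here: 6.9 kcal/mol by the sum, 7.1 kcal/mol by the calculation: 0.2 kcal/mol apart, inside the margin.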